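Here is the molecule: `COc1cc(C2=CCCc3c2cc[c:4](OC)[c:2]3[NH:6][C:3]([CH2:1]N)=[O:7])cc(OC)c1OC` Begin at the far end of the drawing, at the phenyl ring with its three methoxy groups. It hangs from an alkene carbon of a six-membered ring, and that ring shares an edge with a benzene ring, giving a dihydronaphthalene. Walk around the benzene ring to C4, which carries a methoxy group, and then to its neighbour C2, which carries the nitrogen N6. On its other side, C2 touches the ring fusion, where the saturated methylene carbons begin.

Both energies and geometries were produced by OrbMol v2 (a neural network potential).

From N6 the chain runs to the carbonyl carbon C3 with its oxygen O7, then to the methylene carbon C1, which ends in a primary amine. N6 also holds one hydrogen, H6.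

The motion is a rotation around the carbon-nitrogen bond in an N-aryl amide.

The moving part is C3-N6. O7 and C1 sit on one end of it, C2 and H6 on the other, and the drawing is the same for start and end. It leaves several things open. Which group sits beside O7 at each end of the motion? How does the amide pass between them? Does the nitrogen fold on the way, and does the aryl ring stay still about C2-N6? What does the passage cost?

The side of O7 is held by C2 at the start and by H6 at the end. The dihedral angle O7-C3-N6-H6 is about -165° at the start, 51° in the transition structure and about -15° at the end. The torsion angle O7-C3-N6-C2 passes from about -15° through -74° at the saddle point to about -170°. At the saddle point both groups on N6 lean toward O7, one on each face of the carbonyl plane.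

Now the moving bond and its nitrogen. At the start C3-N6 is 1.37 Å, at the transition state 1.45 Å, at the end 1.37 Å. The angle sum at N6 is 353° at the start, about 335° at the saddle and 355° at the end.

Only one of the two ways over the top was followed.

On the carbonyl side, C3-C1 runs from 1.53 Å at the start to 1.51 Å at the saddle and to 1.53 Å at the end. C2-N6 turns as well on the way. The departure from flat about C2-N6 reads about 35° in the transition state, against about 65° at the start and about 90° at the end.

The scale is gas-phase electronic energy, from the first minimum.

The passage from the start to the end climbs a 15.5 kcal/mol barrier.

The barrier belongs to a single starting conformer.

End minus start is 0.7 kcal/mol, too little to call one the lower.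

The potential approximates ωB97M-V/def2-TZVPD.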